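`C[C:7](N[C:5](=O)[NH2:1])=[CH2:4]`

A methyl group and a urea nitrogen sit on C7, next to the methylene end C4, in the step drawn as `C[C:7](N[C:5](=O)[NH2:1])=[CH2:4]>>C[C:7]1([CH2:4][NH2:1])N[C:5]1=O`. A carbon-carbon bond forms, a carbon-nitrogen bond forms, a carbon-nitrogen bond breaks and a carbon-carbon double bond becomes a single bond: this pattern the step shares with the other members of its class, steps that start from one molecule, all from two public data sets, all recomputed alike. The sorting looks at the changing bonds and at which of them share an atom, at nothing beyond in the molecule; the members hold up to 10 non-hydrogen atoms.

What is the reactant? It is a urea with an alkenyl group on one nitrogen. C7 bears the methyl group, the doubly bonded methylene C4 and that nitrogen, which carries one hydrogen and links C7 to the carbonyl carbon C5. C5 holds the carbonyl oxygen, the linking nitrogen and the terminal amino nitrogen N1, which carries two hydrogens.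

Which bonds change? C5-C7 forms, a new bond between the carbonyl carbon and the alkene carbon that shares the linking nitrogen with it. N1-C4 forms, and the amino nitrogen passes to the methylene end. C5-N1 breaks. C7-C4 drops to a single bond. At the saddle point the reacting atoms N1, C4, C7 and C5 form a ring of four atoms.

What is new in the product? A three-membered ring of C5, C7 and the linking nitrogen is new, with C5 now a ring carbonyl carbon. C7 now bears the methyl group and an aminomethyl arm, made of C4 with N1 at its end.

Barriers from the minimum at the reactant end of the path, in electronic energy, in the gas phase, on geometries optimised at B3LYP-D3(BJ)/def2-SVP. -1.7 kcal/mol: by so much this step's barrier moves from B3LYP-D3(BJ)/def2-SVP, 90.5 kcal/mol, to ωB97M-V/def2-TZVP, 88.8 kcal/mol. In its class, 182 steps computed alike, the same change comes to -1.7 kcal/mol in the median and to between -3.8 kcal/mol and +2.4 kcal/mol in eight of ten: this step lies inside that span. The class moves by -1.7 kcal/mol in the median, by less than its allowance; on a single step the median may help or not; the barrier at ωB97M-V/def2-TZVP of a next step computed alike is estimated by its barrier at B3LYP-D3(BJ)/def2-SVP with the class's median added, give or take 4.1 kcal/mol: in the class itself that held for eight of ten or more of the steps. Taken as it is, this step's barrier at B3LYP-D3(BJ)/def2-SVP misses the one at ωB97M-V/def2-TZVP by 1.7 kcal/mol; once the median is added the distance is 0.0 kcal/mol (the sum: 88.8 kcal/mol): within the allowance. This step is one of the 182 steps counted.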